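`CCC[C@@:4]1([C:6](C)=O)[CH:3]=[CH:1][CH:2]=[CH:8]1`

A propyl group and an acetyl group are both attached to C4, a ring carbon of the reactant, in the reaction `CCC[C@@:4]1([C:6](C)=O)[CH:3]=[CH:1][CH:2]=[CH:8]1>>CCC[C:4]1=[CH:8][CH:2]=[CH:1][C@H:3]1[C:6](C)=O`. As drawn, from left to right, this step is a [1,5]-sigmatropic shift of an acyl group around a cyclopentadiene ring. The ring has five carbons, running C4, C3, C1, C2, C8 and back to C4. C4 is its one saturated member and bears no hydrogen: its four bonds go to the propyl chain, to the carbonyl carbon C6 of the acetyl group, and to the ring neighbours C3 and C8. It carries a stereo mark as drawn, but is not a stereocentre, since its two ring branches differ only in their labels. The other four ring carbons each bear one hydrogen and make up a diene, with double bonds C3-C1 and C2-C8 joined through the single bond C1-C2. C6 bears a methyl group and the carbonyl oxygen beside its bond to C4. C3 and C8 are the two ring neighbours of C4, and of these C3 is the atom that takes up the acetyl group. Between the drawn structures, C6-C3 forms and C6-C4 breaks. C4-C8 rises to a double bond, and C1-C2 rises to a double bond. C3-C1 drops to a single bond, and C2-C8 drops to a single bond. The acetyl group keeps its methyl group and its carbonyl oxygen, and the propyl group remains on C4. What is new in the product `CCC[C:4]1=[CH:8][CH:2]=[CH:1][C@H:3]1[C:6](C)=O` is a saturated ring carbon at C3, which bears one hydrogen and the acetyl group and is the stereocentre as drawn, and a double bond at C4, whose one substituent is the propyl group. Counted from the reactant at its lowest located minimum: electronic energies, gas phase, geometries from B3LYP-D3(BJ)/def2-SVP throughout. 18.8 kcal/mol at B3LYP-D3(BJ)/def2-SVP, 21.6 kcal/mol at ωB97M-V/def2-TZVP: this step's barrier moves by +2.8 kcal/mol between the two. Over 60 steps of the class, computed alike, that change has a median of +2.2 kcal/mol; its middle eight tenths run from 0.0 kcal/mol to +3.2 kcal/mol: this step lies inside that span. Add the class's median to a barrier at B3LYP-D3(BJ)/def2-SVP: in eight of ten or more of these steps the sum lay within 2.2 kcal/mol of the barrier at ωB97M-V/def2-TZVP; on a next step of the class allow for as much. For this step too the sum came within the allowance: 21.0 kcal/mol, 0.6 kcal/mol from its barrier at ωB97M-V/def2-TZVP.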